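Start from the drawing of the reactant, `C[C@@:6](O)([CH:7]=O)[C:2](N)=[O:1]`. C6 is a fully substituted carbon: it carries a methyl group, a hydroxyl group, the aldehyde carbon C7 and the amide carbon C2. C2 in turn bears the amino group and the carbonyl oxygen O1. C7 is a formyl carbon with its own oxygen and one hydrogen. O1 and C7 are thus three bonds away from each other through C6 and C2.

In the product, `C/[C:6](O)=[C:2](\N)[O:1][CH:7]=O`, the formyl group has moved from carbon to oxygen. C7-O1 forms and C6-C7 breaks. C6-C2 rises to a double bond, and C2-O1 drops to a single bond. What was a hydroxy aldehyde amide is now drawn as an alkene whose one end holds the methyl and hydroxyl groups and whose other end holds the amino group and a formate ester oxygen. At the saddle point the reacting atoms O1, C2, C6 and C7 form a ring of four atoms.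

For a chemist who reads a barrier in a paper, the questions are practical ones. How high is the climb for this formyl shift? How far does the number differ when the same saddle point and the minima on both sides are taken to another level?

A word on conventions comes before any energy: unless something else is named, an energy here is an electronic energy at B3LYP-D3(BJ)/def2-SVP in the gas phase, and a barrier is counted from the minimum at the reactant end of the path. The geometries were found at B3LYP-D3(BJ)/def2-SVP, and every other level named below is a single point on them.

The shifts come ahead of the barriers. For the level that shares the basis set with the geometry's own, the calculation finds that in electronic energy in the gas phase, the change from B3LYP-D3(BJ)/def2-SVP to B3LYP/def2-SVP//B3LYP-D3(BJ)/def2-SVP moves the barrier, counted from the minimum at the reactant end of the path, by 0.7 kcal/mol, which counts as about the same. For the remaining level, in electronic energy in the gas phase, the change from B3LYP-D3(BJ)/def2-SVP to ωB97M-V/def2-TZVP//B3LYP-D3(BJ)/def2-SVP raises the barrier, counted from the minimum at the reactant end of the path, by 2.3 kcal/mol.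

Now the barriers themselves, in the same order of levels. The geometry's own level gives a barrier in electronic energy above the minimum at the reactant end of the path at B3LYP-D3(BJ)/def2-SVP in the gas phase that comes to 52.5 kcal/mol. Next to it stands a barrier in electronic energy above the minimum at the reactant end of the path at B3LYP/def2-SVP//B3LYP-D3(BJ)/def2-SVP in the gas phase that comes to 51.7 kcal/mol. The third value for this formyl shift is a barrier in electronic energy above the minimum at the reactant end of the path at ωB97M-V/def2-TZVP//B3LYP-D3(BJ)/def2-SVP in the gas phase that comes to 54.8 kcal/mol.

What does the product end of the path cost relative to the reactant end? The computed answer at the geometry's own level is a 23.1 kcal/mol reaction energy in electronic energy between the minima at the two ends of the path at B3LYP-D3(BJ)/def2-SVP in the gas phase. The single points then supply a 21.7 kcal/mol reaction energy in electronic energy between the minima at the two ends of the path at B3LYP/def2-SVP//B3LYP-D3(BJ)/def2-SVP in the gas phase. The list closes with a 24.1 kcal/mol reaction energy in electronic energy between the minima at the two ends of the path at ωB97M-V/def2-TZVP//B3LYP-D3(BJ)/def2-SVP in the gas phase.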